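`C[c:5]1[nH][n:2][cH:4][cH:8]1`

One new bond has to be made in this step, C5-N2, and no bond of the drawn reactant is cut outright. The reactant `C[c:5]1[nH][n:2][cH:4][cH:8]1` is a five-membered ring in which N2 and C5 both flank the nitrogen that bears hydrogen, so they are not neighbours of each other. When C5-N2 closes, the product `C[C@@:5]12N[N:2]1[CH:4]=[CH:8]2` holds a three-membered ring made of C5, N2 and that nitrogen, joined along the new bond to a four-membered ring made of C5, N2, C4 and C8. The rest of the change is a reshuffling of the ring bonds as drawn. C5-C8 drops to a single bond. C4-C8 rises to a double bond. C4-N2 drops to a single bond. C5, which carries the methyl group, becomes a carbon with four single bonds and a stereocentre. At the saddle point the reacting atoms C5 and N2 form a ring of three atoms with the bridging nitrogen.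

The saddle point and the minima on both sides of it were optimised at B3LYP-D3(BJ)/def2-SVP in the gas phase; every other level treated below is a single point on those geometries. Two questions are then open. How high is the climb from the reactant to the top of the path? And by how much does the number move when the level is changed while the geometries are kept?

A convention is needed for what comes next: barriers are counted from the minimum at the reactant end of the path; unless something else is named they are given in electronic energy, in the gas phase, at B3LYP-D3(BJ)/def2-SVP. Going through the levels one after another, the calculation finds that the barrier in electronic energy above the minimum at the reactant end of the path in the gas phase, always with the saddle point and the minima on both sides as optimised at B3LYP-D3(BJ)/def2-SVP, comes to 110.2 kcal/mol at B3LYP-D3(BJ)/def2-SVP, 110.0 kcal/mol at B3LYP/def2-SVP, 106.9 kcal/mol at M06-2X/def2-TZVP and 104.7 kcal/mol at ωB97M-V/def2-TZVP.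

The energy difference between the two ends of the path is a separate matter. For the geometry's own level the calculation gives a reaction energy of 87.4 kcal/mol in electronic energy between the minima at the two ends of the path at B3LYP-D3(BJ)/def2-SVP in the gas phase. With the dispersion term left out, it gives a reaction energy of 87.0 kcal/mol in electronic energy between the minima at the two ends of the path at B3LYP/def2-SVP//B3LYP-D3(BJ)/def2-SVP in the gas phase. The next level in the series yields a reaction energy of 80.6 kcal/mol in electronic energy between the minima at the two ends of the path at M06-2X/def2-TZVP//B3LYP-D3(BJ)/def2-SVP in the gas phase. The remaining level yields a reaction energy of 80.2 kcal/mol in electronic energy between the minima at the two ends of the path at ωB97M-V/def2-TZVP//B3LYP-D3(BJ)/def2-SVP in the gas phase.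

What remains is the size of each displacement of the barrier against the geometry's own level, taken in the same order. As to the dispersion correction, the calculation finds that at B3LYP-D3(BJ)/def2-SVP, in electronic energy, the D3(BJ) dispersion term moves the barrier, counted from the minimum at the reactant end of the path, by 0.2 kcal/mol, which counts as about the same. For the second comparison, set against B3LYP-D3(BJ)/def2-SVP, M06-2X/def2-TZVP//B3LYP-D3(BJ)/def2-SVP lowers the barrier, counted from the minimum at the reactant end of the path, by 3.3 kcal/mol, both in electronic energy in the gas phase. For the third, set against B3LYP-D3(BJ)/def2-SVP, ωB97M-V/def2-TZVP//B3LYP-D3(BJ)/def2-SVP lowers the barrier, counted from the minimum at the reactant end of the path, by 5.5 kcal/mol, both in electronic energy in the gas phase.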